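Look at the step as drawn, and start with the groups on its reacting atoms: `C[Si](C)(C)[C@@H:1]1[C:4](=O)[CH:9]=[C:7]1F>>C[Si](C)(C)/[CH:1]=[C:7](\F)[CH:9]=[C:4]=O`. As drawn, from left to right, this step is an electrocyclic ring opening of a cyclobutenone to a vinylketene. What do you find at C1? It carries the trimethylsilyl group and one hydrogen, and it is bonded to both C4 and C7. And its neighbours? C4 is a carbonyl carbon, C7 bears the fluorine, and C9, with one hydrogen, stands between those two. The molecule on the left has a four-membered ring, and you can see that its one ring double bond is C9-C7. What do you have on the right? An open chain, with the trimethylsilyl group at one end and the oxygen at the other: C1, C7, C9 and C4 now stand in a row, and this molecule is the vinylketene. Which bond is gone? C4-C1 breaks. Is there a new bond between atoms that stood apart on the left? There is none. C7-C1 rises to a double bond, C4-C9 rises to a double bond, and C9-C7 drops to a single bond. On the right, you can read two double bonds at C4, one to C9 and one to oxygen. Both levels are run on one set of geometries, from B3LYP-D3(BJ)/def2-SVP; the comparison is of electronic energies in the gas phase; by reaction energy is meant the difference between the reactant and the product, each at its lowest located minimum. This step's reaction energy is -5.7 kcal/mol at M06-2X/def2-TZVP and -3.8 kcal/mol at ωB97M-V/def2-TZVP: the reaction energy shifts by +1.9 kcal/mol. For this class (919 counted steps), the median shift is +2.5 kcal/mol, with eight of ten between +2.0 kcal/mol and +3.1 kcal/mol; among those counted, this step lies under that span. For a further step of this class, the reaction energy at ωB97M-V/def2-TZVP is estimated as the one at M06-2X/def2-TZVP plus 2.5 kcal/mol, usually to within 0.6 kcal/mol, as far as that span reaches from the median; it is the shift's spread that the margin measures: how near either level comes to the true value is another matter. This step by the rule: -5.7 kcal/mol plus 2.5 kcal/mol comes to -3.2 kcal/mol; the value computed at ωB97M-V/def2-TZVP is -3.8 kcal/mol; the two values lie 0.6 kcal/mol apart, inside the margin; a step beyond the span's end nearer the median can still lie inside the margin, which is the span's longer side.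

How often such an estimate holds was counted on some computed cases of the class; for further cases it may hold less often.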